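`CO[C:3](=[CH2:5])[O:6][CH2:9][C:8](C1OCCO1)=[CH2:2]`

Start with the bonds. C5-C2 forms. O6-C9 breaks. That is the whole skeleton change, one bond made and one bond given up.

Now I read the rest off the drawing of `CO[C:3](=[CH2:5])[O:6][CH2:9][C:8](C1OCCO1)=[CH2:2]`. C3 carries a methoxy group, the methylene C5 and the oxygen O6. O6 is tied to C9, C9 to C8, and C8 bears the methylene C2 and a dioxolane ring. I follow the chain: C5, C3, O6, C9, C8, C2. The two ends of that chain are the two methylene carbons, and they are the atoms that join.

The double bonds have to move along. C5-C3 drops to a single bond. C3-O6 rises to a double bond, and O6 becomes a carbonyl oxygen. C8-C2 drops to a single bond. C9-C8 rises to a double bond. I end at `CO[C:3]([CH2:5][CH2:2][C:8](C1OCCO1)=[CH2:9])=[O:6]`, a methyl ester with a new methylene end at C9. The dioxolane ring and the methoxy group are untouched.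

At the saddle point the reacting atoms form a ring of six atoms, and its shape is a boat. The saddle point and the minima on both sides were optimised at B3LYP-D3(BJ)/def2-SVP. Every other level is a single point on those geometries.

What is open? How high is the barrier at the geometry's own level? What do the other levels give for it? What does each give for the reaction energy?

I fix the convention before any number: energies are given in electronic energy at B3LYP-D3(BJ)/def2-SVP in the gas phase, unless something else is named, and a barrier is counted from the reactant at its lowest located minimum.

Barriers come now. According to the calculation, the barrier in electronic energy above the reactant at its lowest located minimum in the gas phase, always with the saddle point and the minima on both sides as optimised at B3LYP-D3(BJ)/def2-SVP, comes to 21.9 kcal/mol at B3LYP-D3(BJ)/def2-SVP, 25.0 kcal/mol at B3LYP/def2-SVP and 21.5 kcal/mol at B3LYP-D3(BJ)/def2-TZVP.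

Reaction energies next, in the same order of levels. At the geometry's own level I have a reaction energy in electronic energy between the separate, relaxed molecules of the two sides at B3LYP-D3(BJ)/def2-SVP in the gas phase that comes to -37.8 kcal/mol. The next single point yields a reaction energy in electronic energy between the separate, relaxed molecules of the two sides at B3LYP/def2-SVP//B3LYP-D3(BJ)/def2-SVP in the gas phase that comes to -35.7 kcal/mol. The remaining one yields a reaction energy in electronic energy between the separate, relaxed molecules of the two sides at B3LYP-D3(BJ)/def2-TZVP//B3LYP-D3(BJ)/def2-SVP in the gas phase that comes to -36.5 kcal/mol.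

Now the shifts of the barrier against the geometry's own level. As computed, going from B3LYP-D3(BJ)/def2-SVP to B3LYP/def2-SVP//B3LYP-D3(BJ)/def2-SVP, in electronic energy in the gas phase, raises the barrier, counted from the reactant at its lowest located minimum, by 3.1 kcal/mol. For the other basis set, going from B3LYP-D3(BJ)/def2-SVP to B3LYP-D3(BJ)/def2-TZVP//B3LYP-D3(BJ)/def2-SVP, in electronic energy in the gas phase, moves the barrier, counted from the reactant at its lowest located minimum, by 0.3 kcal/mol, which counts as about the same.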